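Start with what sits on the reacting carbons. In furan, `o1[cH:9][cH:8][cH:5][cH:4]1`, C9 and C4 are the two ring carbons next to the ring oxygen, and C8 and C5 lie between them. In the alkene partner, `CO/[CH:7]=[CH:2]/C=O`, C7 carries the methoxy group and C2 carries the aldehyde group. Two bonds form, C9-C7 and C4-C2, and the reacting atoms make a ring of six atoms at the endo transition state, where the aldehyde's carbonyl group is s-cis to the reacting double bond beside it. In the drawn product C8-C5 rises to a double bond, while C7-C2 drops to a single bond. The result is the oxygen-bridged bicycle `CO[C@@H]1[C@@H](C=O)[C@H]2C=C[C@@H]1O2`.

From the structures one would expect furan to be a reluctant diene. The forecaster reasoned that the ring's special stabilisation would be given up on the way and would stay lost in the product. It reasoned that the aldehyde group should speed the addition, and that the methoxy group should cancel part of that help. The forecaster concluded that the climb should stay within ordinary reach for a cycloaddition and that the product should lie only mildly below the starting materials.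

A word on conventions comes next: unless something else is named, an energy here is an electronic energy at ωB97M-V/def2-TZVP on geometries from B3LYP-D3(BJ)/def2-SVP in the gas phase, and a barrier is counted from the separated molecules. For the climb to the saddle point the calculation finds a barrier in electronic energy above the separated molecules at ωB97M-V/def2-TZVP//B3LYP-D3(BJ)/def2-SVP in the gas phase that comes to 27.2 kcal/mol. The blind forecast of 21.0 kcal/mol for the barrier in electronic energy above the separated molecules at ωB97M-V/def2-TZVP//B3LYP-D3(BJ)/def2-SVP in the gas phase lies 6.2 kcal/mol under the calculated value. The adduct side of the step shows a reaction energy of -2.9 kcal/mol in electronic energy between the separate, relaxed molecules of the two sides at ωB97M-V/def2-TZVP//B3LYP-D3(BJ)/def2-SVP in the gas phase. On that energy, the blind forecast of -9.0 kcal/mol for the reaction energy in electronic energy between the separate, relaxed molecules of the two sides at ωB97M-V/def2-TZVP//B3LYP-D3(BJ)/def2-SVP in the gas phase lies 6.1 kcal/mol under the calculated value.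

The same saddle point can be quoted from another starting point. The two partners form a complex on their way in, and from there the optimised structures yield a barrier in electronic energy above the complex of the two partners at ωB97M-V/def2-TZVP//B3LYP-D3(BJ)/def2-SVP in the gas phase that comes to 30.9 kcal/mol. At the level of the geometries themselves, counted from the complex of the two partners the barrier in electronic energy at B3LYP-D3(BJ)/def2-SVP in the gas phase is 6.1 kcal/mol higher than counted from the separated molecules. Keep basis-set superposition in mind: with a double-zeta basis, partners that sit close use each other's basis functions, so the complex and the saddle point both come out a few kcal/mol too low relative to the separated molecules.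

What remains is the choice of method on fixed geometries: with the saddle point and the minima on both sides kept as optimised at B3LYP-D3(BJ)/def2-SVP, the barrier in electronic energy above the separated molecules in the gas phase comes to 23.3 kcal/mol at B3LYP-D3(BJ)/def2-SVP, 31.3 kcal/mol at B3LYP/6-31G(d), 28.0 kcal/mol at B3LYP-D3(BJ)/def2-TZVP, 29.7 kcal/mol at ωB97X-D/def2-TZVP and 27.2 kcal/mol at ωB97M-V/def2-TZVP. Set against the geometry's own level, going from B3LYP-D3(BJ)/def2-SVP to B3LYP/6-31G(d)//B3LYP-D3(BJ)/def2-SVP, in electronic energy in the gas phase, raises the barrier, counted from the separated molecules, by 8.0 kcal/mol. With the triple-zeta basis, going from B3LYP-D3(BJ)/def2-SVP to B3LYP-D3(BJ)/def2-TZVP//B3LYP-D3(BJ)/def2-SVP, in electronic energy in the gas phase, raises the barrier, counted from the separated molecules, by 4.7 kcal/mol. Finally, going from B3LYP-D3(BJ)/def2-SVP to ωB97X-D/def2-TZVP//B3LYP-D3(BJ)/def2-SVP, in electronic energy in the gas phase, raises the barrier, counted from the separated molecules, by 6.4 kcal/mol.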